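`C=CC[N+:7](=[CH2:5])[O-:4].C/[CH:2]=[CH:1]/C=O`

An allyl group sits on N7 of the nitrone and a methyl group on C2 of the alkene in `C=CC[N+:7](=[CH2:5])[O-:4].C/[CH:2]=[CH:1]/C=O>>C=CC[N:7]1[CH2:5][C@H:1](C=O)[C@@H:2](C)[O:4]1`, and C1 of the alkene carries the aldehyde group. As drawn, from left to right, this step is a 1,3-dipolar cycloaddition of a nitrone to an alkene. The nitrone `C=CC[N+:7](=[CH2:5])[O-:4]` presents three reacting atoms in a row: C5, a methylene end, is double-bonded to N7, and N7 is single-bonded to O4. N7 carries the formal positive charge and O4 the formal negative charge. The terminal carbon-carbon double bond of the allyl group lies outside the labelled atoms and stays intact. The alkene `C/[CH:2]=[CH:1]/C=O` offers two reacting atoms, C1 and C2, joined by a double bond drawn trans; each of them bears one hydrogen beside its substituent. Two bonds form: C5-C1 joins the methylene end of the nitrone to the carbon bearing the aldehyde group, and O4-C2 joins the oxygen to the carbon bearing the methyl group. C5-N7 drops to a single bond, and C1-C2 drops to a single bond. At the saddle point the reacting atoms form a ring of five atoms, and the transition state is exo, with the aldehyde carbonyl group s-trans to the C1-C2 double bond. The product `C=CC[N:7]1[CH2:5][C@H:1](C=O)[C@@H:2](C)[O:4]1` holds a new saturated five-membered ring with nitrogen and oxygen as neighbours; C1 and C2 are now stereocentres, and N7 and O4 carry no formal charge. Gas phase, electronic energies, barriers from the separated molecules; the geometries come from B3LYP-D3(BJ)/def2-SVP. +4.3 kcal/mol: by so much this step's barrier moves from B3LYP-D3(BJ)/def2-SVP, 4.7 kcal/mol, to ωB97M-V/def2-TZVP, 9.0 kcal/mol. Among the 299 steps of its class computed alike the median move is +5.3 kcal/mol; between +4.1 kcal/mol and +6.8 kcal/mol lie eight of ten: this step lies inside that span. Add the class's median to a barrier at B3LYP-D3(BJ)/def2-SVP: in eight of ten or more of these steps the sum lay within 1.5 kcal/mol of the barrier at ωB97M-V/def2-TZVP; on a next step of the class allow for as much. For this step the sum is 10.0 kcal/mol and the barrier at ωB97M-V/def2-TZVP 9.0 kcal/mol: 1.0 kcal/mol apart, within the allowance; taken as it is, the barrier at B3LYP-D3(BJ)/def2-SVP misses that at ωB97M-V/def2-TZVP by 4.3 kcal/mol; this step is one of the 299 steps counted.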